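`c1([CH:3]/[N:5]=C(\S)Nc2ccc(S(N)(=O)=O)cc2)ccccc1.[CH:6](C#N)=[CH2:4]`

The first look at the structures goes to C3, the carbon that bears the phenyl ring: `c1([CH:3]/[N:5]=C(\S)Nc2ccc(S(N)(=O)=O)cc2)ccccc1.[CH:6](C#N)=[CH2:4]>>c1(ccccc1)[C@H:3]([CH2:4][CH:6]C#N)/[N:5]=C(\S)Nc1ccc(cc1)S(=O)(=O)N`. The forecaster reasoned that the unpaired electron would sit on C3 and spread into the phenyl ring. It reasoned that the spin would also spread across the unit of C3, N5 and the neighbouring carbon.

The change drawn is an addition of a carbon radical to an alkene with an acceptor group.

What changes in the drawing? C3-C4 forms and C4-C6 falls to a single bond. The product carries its radical centre on C6, next to the cyano group. The aryl ring on the other nitrogen bears a sulfonamide group.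

How high should the barrier be? The forecaster reasoned that polarity would help, with an electron-rich radical matched to an alkene made electrophilic at C4 by the cyano group. The forecaster judged the sulfonamide-bearing ring too remote to matter much. The forecaster argued that addition would sacrifice the benzylic and azaallylic stabilisation of the radical, and that the cyano group would give back less of it at C6. It expected a mildly exothermic step, with a barrier noticeably above that of a simple alkyl radical. The forecaster judged that tightening soft modes and lost contacts should add some free energy to the electronic barrier.

How long should the new bond be at the transition state? The forecaster judged that the limited driving force would give a fairly early transition state, but while an exothermic step does favour an early one, limiting the driving force makes a transition state later, not earlier. It expected a long C3-C4 bond there.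

What does the calculation say on the energy? Values are gas-phase free energy (298 K, 1 atm, low modes treated after Grimme), measured from the complex of both partners. Both geometries and energies stem from a neural network potential, OrbMol v2. The step needs a 17.2 kcal/mol barrier. The blind forecast of 13.0 kcal/mol for the barrier lies 4.2 kcal/mol under the calculated value. For the balance of the step, the computation finds a reaction energy of -2.3 kcal/mol from the first minimum to the last. The barrier counts from one arrangement and conformer of the partners, and a lower one may exist.

What do the bonds at the reacting carbons look like? The alkene bond appears as C4-C6 at 1.33 Å at the path's reactant end, C4-C6 at 1.37 Å at the saddle point and C4-C6 at 1.49 Å at the end of the path. Beside it, the bond between the imine nitrogen and the benzylic carbon appears as N5-C3 at 1.34 Å at the reactant end of the path, N5-C3 at 1.37 Å at the saddle point and N5-C3 at 1.45 Å at the product end.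

That leaves the new bond. The optimised structures have C3-C4 at 1.53 Å at the end of the path and C3-C4 at 2.12 Å in the transition structure. The guess of 2.25 Å for C3-C4 is 0.13 Å longer than the calculated value. The potential imitates ωB97M-V in def2-TZVPD.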